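A: On the left of `C[C:8]1=[CH:2][CH:5]=[CH:4][C@:9]1(C)[CH:1]=O>>C[C:8]1=[C:9](C)[C@@H:4]([CH:1]=O)[CH:5]=[CH:2]1`, C9 is the saturated carbon in the five-membered ring: it carries a methyl group and the formyl group, whose carbon is C1. Its ring neighbours are C8, with the second methyl group, and C4, with a hydrogen.

B: And on the right?

A: The formyl group stands on C4, and C9 carries the methyl group alone. So C1-C4 forms and C1-C9 breaks.

B: What happens to the bonds of the ring?

A: C9-C8 rises to a double bond, C5-C2 rises to a double bond, C4-C5 drops to a single bond and C2-C8 drops to a single bond. The step drawn here, read from left to right, is a [1,5]-sigmatropic shift of an acyl group around a cyclopentadiene ring.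

B: Which structures carry the energies?

A: The saddle point and the minima on both sides were optimised at B3LYP-D3(BJ)/def2-SVP. Every other level here is a single point on those geometries.

B: Then two things are open. How high is the climb for C1 on its way from C9 to C4, and how much does that number differ from one level to the next?

A: Let me fix the convention. What follows is electronic energy at B3LYP-D3(BJ)/def2-SVP in the gas phase wherever nothing else is named, with each barrier counted from the reactant at its lowest located minimum.

B: Take the shifts first. What does going to PBE0-D3(BJ)/def2-SVP do to the barrier?

A: Set against B3LYP-D3(BJ)/def2-SVP, PBE0-D3(BJ)/def2-SVP//B3LYP-D3(BJ)/def2-SVP lowers the barrier, counted from the reactant at its lowest located minimum, by 2.7 kcal/mol, both in electronic energy in the gas phase.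

B: And going to ωB97M-V/def2-TZVP, which brings another basis set as well?

A: Set against B3LYP-D3(BJ)/def2-SVP, ωB97M-V/def2-TZVP//B3LYP-D3(BJ)/def2-SVP moves the barrier, counted from the reactant at its lowest located minimum, by 1.0 kcal/mol, which counts as about the same, both in electronic energy in the gas phase.

B: Now the barriers themselves, level by level.

A: With the saddle point and the minima on both sides kept as optimised at B3LYP-D3(BJ)/def2-SVP, the barrier in electronic energy above the reactant at its lowest located minimum in the gas phase comes to 14.7 kcal/mol at B3LYP-D3(BJ)/def2-SVP, 12.0 kcal/mol at PBE0-D3(BJ)/def2-SVP and 15.6 kcal/mol at ωB97M-V/def2-TZVP.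

B: What separates the two ends of the step, `CC1=CC=C[C@]1(C)C=O` and `CC1=C(C)[C@@H](C=O)C=C1`?

A: The calculation finds a -0.3 kcal/mol reaction energy in electronic energy between the separate, relaxed molecules of the two sides at B3LYP-D3(BJ)/def2-SVP in the gas phase. Beside that stands a -0.4 kcal/mol reaction energy in electronic energy between the separate, relaxed molecules of the two sides at PBE0-D3(BJ)/def2-SVP//B3LYP-D3(BJ)/def2-SVP in the gas phase. The third level gives a -0.2 kcal/mol reaction energy in electronic energy between the separate, relaxed molecules of the two sides at ωB97M-V/def2-TZVP//B3LYP-D3(BJ)/def2-SVP in the gas phase.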